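The bonds to be made and broken are named by the atom labels of `F[C:3]([CH:2]=[C:6]=[O:1])=[O:10].C[C:7]#[CH:5]>>C[c:7]1[o:10][c:3](F)[cH:2][c:6](=[O:1])[cH:5]1`. The step drawn here, read from left to right, is a [4+2] cycloaddition of an alpha-oxoketene with an alkyne to a 4H-pyran-4-one. Two bonds have to be made, O10-C7 and C6-C5, and no link between two atoms is broken outright; every other change is a change of bond order between atoms that stay joined. The first molecule, `F[C:3]([CH:2]=[C:6]=[O:1])=[O:10]`, has a chain of three carbons. C3 bears fluorine, is doubly bonded to O10 and is singly bonded to C2. C2 carries one hydrogen and is doubly bonded to C6, and C6 is doubly bonded to O1; C2, C6 and O1 make up the ketene unit. The second molecule, `C[C:7]#[CH:5]`, is propyne: C7 bears the methyl group, C5 bears a hydrogen, and a triple bond joins the two. The atoms that take up new partners are the two ends of the four-atom chain O10, C3, C2, C6 and the two alkyne carbons. O10 becomes joined to C7, the carbon with the methyl group, and C6 becomes joined to C5, the carbon with the hydrogen. O10-C3 drops to a single bond. C3-C2 rises to a double bond. C2-C6 drops to a single bond. The triple bond C7-C5 becomes a double bond. O1 is drawn doubly bonded to C6 on both sides of the arrow. The product, `C[c:7]1[o:10][c:3](F)[cH:2][c:6](=[O:1])[cH:5]1`, has a new six-membered ring of five carbons and one oxygen: O10 is the ring oxygen, flanked by C3 with its fluorine and C7 with its methyl group, and C6 carries O1 as the ring carbonyl. Counted from the separated molecules; in this class two molecules meet at the saddle point; all at B3LYP-D3(BJ)/def2-SVP in the gas phase, the geometries and harmonic frequencies too. The energy that vibrations keep at absolute zero, the zero-point energy, differs between starting point and saddle point: that difference is added. In electronic energy 12.4 kcal/mol, with zero-point energy 13.3 kcal/mol: this reaction's correction comes to +0.9 kcal/mol. Four in five of 239 counted reactions of the class show a correction from +0.7 kcal/mol to +1.3 kcal/mol, median +1.0 kcal/mol. What to try on a further reaction of the class: add 1.0 kcal/mol, allow a margin of 0.3 kcal/mol; at least four cases in five stayed inside that. Here: 12.4 kcal/mol plus 1.0 kcal/mol makes 13.4 kcal/mol, against 13.3 kcal/mol computed: 0.1 kcal/mol apart, inside the margin.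

How often such an estimate holds was counted on some computed cases of the class; for further cases it may hold less often.

With the geometries unchanged, a better level, ωB97M-V/def2-TZVP, gives this step an electronic barrier of 19.9 kcal/mol.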